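Study note: one step, one saddle point, three levels. The step as drawn: `F[C@@H:6]([CH:2]=[CH2:4])[CH2:5][C:3](c1ccccc1)=[CH2:9]>>F/[CH:6]=[CH:2]/[CH2:4][CH2:9][C:3](c1ccccc1)=[CH2:5]`.

C6 carries the fluorine and a hydrogen, and it is bonded to C2 of the vinyl group and to the methylene carbon C5. C4 is the terminal carbon of that vinyl group. C5 is bonded to C3, which bears the phenyl group and is doubly bonded to the terminal methylene carbon C9. So the fluorine stands directly on a reacting atom, and the phenyl group stands on C3, between C5 and C9.

The step drawn here, read from left to right, is a Cope rearrangement.

Reading across the drawing: C4-C9 is the new bond and C6-C5 breaks. C2-C6 rises to a double bond and C4-C2 drops to a single bond. C5-C3 rises to a double bond and C3-C9 drops to a single bond. On the right-hand side the fluorine sits on an alkene carbon, C6, and the phenyl group sits on C3, now doubly bonded to C5.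

The saddle point and the minima on both sides were optimised at B3LYP-D3(BJ)/def2-SVP in gas phase. At the saddle point the reacting atoms form a ring of six atoms, in a chair. Every other level is a single point on those structures.

Still open: how high is the barrier at the level of the geometries? What do the two single-point levels give for it? How far apart do the numbers lie? And what reaction energy does each level give?

What follows is electronic energy at B3LYP-D3(BJ)/def2-SVP in the gas phase, with each barrier counted from the reactant at its lowest located minimum, wherever nothing else is named.

The calculation gives this step a barrier of 30.8 kcal/mol above the reactant at its lowest located minimum, in electronic energy at B3LYP-D3(BJ)/def2-SVP in the gas phase. The first single point brings a barrier of 32.1 kcal/mol above the reactant at its lowest located minimum, in electronic energy at B3LYP/6-31G(d)//B3LYP-D3(BJ)/def2-SVP in the gas phase. The remaining single point yields a barrier of 37.8 kcal/mol above the reactant at its lowest located minimum, in electronic energy at ωB97M-V/def2-TZVP//B3LYP-D3(BJ)/def2-SVP in the gas phase.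

Now the reaction energies, with the levels in the same order. The step carries a 0.3 kcal/mol reaction energy between the reactant and the product, each at its lowest located minimum, in electronic energy at B3LYP-D3(BJ)/def2-SVP in the gas phase. The first single point brings a 1.1 kcal/mol reaction energy between the reactant and the product, each at its lowest located minimum, in electronic energy at B3LYP/6-31G(d)//B3LYP-D3(BJ)/def2-SVP in the gas phase. The remaining single point yields a 0.7 kcal/mol reaction energy between the reactant and the product, each at its lowest located minimum, in electronic energy at ωB97M-V/def2-TZVP//B3LYP-D3(BJ)/def2-SVP in the gas phase.

Then the shifts in the barrier, measured against the level of the geometries, again in that order. From B3LYP-D3(BJ)/def2-SVP to B3LYP/6-31G(d)//B3LYP-D3(BJ)/def2-SVP the barrier, counted from the reactant at its lowest located minimum, rises by 1.3 kcal/mol; both barriers are in electronic energy in the gas phase. From B3LYP-D3(BJ)/def2-SVP to ωB97M-V/def2-TZVP//B3LYP-D3(BJ)/def2-SVP the barrier, counted from the reactant at its lowest located minimum, rises by 7.0 kcal/mol; both barriers are in electronic energy in the gas phase.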